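`C[C:6](C)=[CH2:5].N[CH:2]=[O:4]`

As drawn, both reactions bring formamide, `N[CH:2]=[O:4]`, to an alkene whose carbon C6 bears two methyl groups. In the formamide, C2 carries the amino group and a hydrogen and is doubly bonded to O4. The alkene of the hydrogen member is `[CH2:5]=[C:6](C)C`, and C5 is its methylene end. In the hydroxy member, `C[C:6](C)=[CH:5]O`, one hydrogen on C5 is replaced by a hydroxy group. The change thus sits directly on a reacting atom, the one that receives the bond from O4. In each case C6-C2 forms and C5-O4 forms, while C6-C5 drops to a single bond and C2-O4 drops to a single bond. The product is a four-membered cyclic ether, `CC1(C)CO[C@@H]1N` or `CC1(C)[C@@H](N)O[C@@H]1O`.

The forecaster reasoned that the lone pair of the hydroxy group would push electron density through the double bond onto C6 and make it a better partner for C2. It reasoned that the oxygen on C5 would also make C5 more willing to accept O4. The hydroxy hydrogen could, in the forecaster's view, offer a stabilising contact to O4. Against this, the forecaster thought that conjugation in the enol reactant would be partly given up and should add something to the barrier. It expected the first effects to outweigh the last and the hydroxy member to have the lower barrier, with a gap that it guessed to be small.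

A convention for the energies is needed at this point: unless something else is named, an energy here is an electronic energy at B3LYP-D3/TZVP in the gas phase, and a barrier is counted from the separate reactants, each as the data set optimised it on its own. The energies are the RGD1 data set's own, at B3LYP-D3/TZVP; the set assigned each saddle point to its reaction with a trained classifier and reports no path followed from any of them at a DFT level; bond orders and charges are ours, at B3LYP-D3(BJ)/def2-SVP on the data set's geometries. On which member comes out below: the blind forecast that the hydroxy member would have the lower barrier holds: the barrier in electronic energy at B3LYP-D3/TZVP in the gas phase (above the separate reactants, each as the data set optimised it on its own) for the hydroxy member, 50.2 kcal/mol, is lower than that for the hydrogen member, 62.3 kcal/mol. As for the size of the gap, the blind forecast of 3.0 kcal/mol for the gap by which the hydroxy member would lie below the other, both barriers taken in electronic energy at B3LYP-D3/TZVP in the gas phase (above the separate reactants, each as the data set optimised it on its own), came out 9.1 kcal/mol too small. Stated from one member to the other, the barrier in electronic energy at B3LYP-D3/TZVP in the gas phase (above the separate reactants, each as the data set optimised it on its own) of the hydroxy member lies 12.1 kcal/mol below that of the hydrogen member.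

The two saddle points can now be set side by side; in each the reacting atoms form a ring of four atoms. The substituent stands on C5. The bond to ask about next is C5-O4, and the optimised geometries have an answer: C5-O4 at the transition state of the hydrogen member, 1.94 Å, is shorter than that bond at the transition state of the hydroxy member, 2.08 Å. For the other new bond, C6-C2 at the transition state of the hydrogen member, 2.02 Å, is longer than that bond at the transition state of the hydroxy member, 1.88 Å. Lengths alone do not tell how much of its change a bond has made, and here bond orders are Wiberg bond orders in the IAO basis, at B3LYP-D3(BJ)/def2-SVP on the data set's geometries. Within the hydrogen member, C5-O4 and C6-C2 are about equally far along at the transition state of the hydrogen member. Within the hydroxy member, C6-C2 is further along than C5-O4 at the transition state of the hydroxy member. On how evenly the bonds change, the synchronicity at the transition state of the hydrogen member, 0.98, is larger than that at the transition state of the hydroxy member, 0.73. Averaged over the two forming bonds, the mean share of their change in bond order that the two forming bonds have made at the transition state of the hydrogen member, 43%, and that at the transition state of the hydroxy member, 44%, are about the same, and the transition state is central in both members. For the product side, the reaction energy in electronic energy at B3LYP-D3/TZVP in the gas phase (between the molecules of the two sides, each as the data set optimised it on its own) for the hydroxy member, 6.0 kcal/mol, is lower than that for the hydrogen member, 13.6 kcal/mol.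

Which distance at the transition state goes with the barrier in this pair?

In this pair the lower barrier in electronic energy at B3LYP-D3/TZVP in the gas phase goes with the longer C5-O4 distance at the transition state.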